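The bonds to be made in `[CH:2]#[N+:6][CH2-:3].CC[C:8](C(F)(F)F)=[O:9]>>CC[C@@:8]1(C(F)(F)F)[CH:2]=[N:6][CH2:3][O:9]1` are C2-C8 and C3-O9: on the left side C2 and C8 stand in separate molecules, as do C3 and O9. As drawn, from left to right, this step is a 1,3-dipolar cycloaddition of a nitrile ylide to a carbonyl group.

The left side has two molecules. The first is `[CH:2]#[N+:6][CH2-:3]`, a chain of three heavy atoms with a positive charge drawn on the central nitrogen, N6, and a negative charge drawn on the end carbon, C3. The second is `CC[C:8](=[O:9])C(F)(F)F`, a ketone whose carbonyl carbon, C8, bears an ethyl group and a trifluoromethyl group, with the carbonyl oxygen O9 doubly bonded to it. The right side has one molecule, `CC[C@@]1(C(F)(F)F)C=NCO1`, with a five-membered ring that holds one oxygen and one nitrogen.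

C2-C8 joins the end of the chain that bears one hydrogen to the carbonyl carbon. C3-O9 joins the methylene end of the chain to the carbonyl oxygen. No bond is gone from the drawing altogether, but C8-O9 drops to a single bond, and the triple bond at C2 is a double bond on the product side. The product carries no formal charges. C8 has four different groups on the product side and is drawn with one definite configuration.

In this class two molecules become one; each reaction energy is the difference between the separate, relaxed molecules of the two sides: what the product side has, less what the reactant side has; geometries, harmonic frequencies and energies are all computed at B3LYP-D3(BJ)/def2-SVP in the gas phase. The electronic reaction energy of this step, -58.7 kcal/mol, becomes -52.5 kcal/mol with zero-point energy: the correction amounts to +6.2 kcal/mol. The correction is a change in zero-point energy, the energy that every vibration keeps even at absolute zero: one molecule made from two has more vibrations than the two had together. Over 22,029 computed steps of every class in which two molecules become one (up to 28 non-hydrogen atoms), the correction has a median of +4.5 kcal/mol, and four in five lie between +3.4 kcal/mol and +5.6 kcal/mol; without a class to go by, the estimate is the electronic reaction energy plus 4.5 kcal/mol, give or take 1.1 kcal/mol. That count is mostly of cycloadditions, though, and a whole class of any kind can lie outside its margin. +6.0 kcal/mol is the median correction of 51 counted steps of this one class; four in five of them lie from +5.6 kcal/mol to +6.6 kcal/mol; this step lies inside that range. With the class known, add 6.0 kcal/mol to a further step's electronic reaction energy to get the one with zero-point energy, with a margin of 0.6 kcal/mol (how far that range reaches from its median); such a margin covers the correction alone and says nothing of how accurate either reaction energy is. The coarser rule, worked on this step, gives -54.2 kcal/mol where the calculation has -52.5 kcal/mol: 1.7 kcal/mol apart, outside the coarser rule's margin of 1.1 kcal/mol. Worked with the class's median, -58.7 kcal/mol plus 6.0 kcal/mol comes to -52.7 kcal/mol, 0.2 kcal/mol from the computed -52.5 kcal/mol, inside the class's margin of 0.6 kcal/mol; of the two the class's rule lands nearer.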